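Take the reaction as drawn, class: `O=C(CN1CCN(c2cc3n(cc(C(=O)O)c(c3cc2F)=O)C2CC2)CC1)N(c1[c:6]c(=O)n(C)c(n1C)=O)C[CH:2]=[CH2:7]>>C1N(CC(N2c3n(c(=O)n(C)c([c:6]3[CH2:7][CH:2]C2)=O)C)=O)CCN(C1)c1cc2c(c(=O)c(cn2C2CC2)C(=O)O)cc1F`. What sits on the reacting atoms? C6 carries the radical in a ring with two carbonyl groups and two methylated nitrogens. One neighbour of C6 is a carbonyl carbon, and the other neighbour is the ring carbon that bears the acylated nitrogen. That nitrogen also bears the allyl group, with C2 as its inner alkene carbon and C7 as its terminal methylene. The reaction is a six-membered ring closure by an aryl radical on an allyl group. Which bonds change? C7-C6 forms, and C7-C2 turns into a single bond. The product has its radical centre on C2.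

What should you expect from these structures? The forecaster reasoned that the radical at C6 would be very reactive, with its unpaired electron in an orbital of high s character. It reasoned that the closure would release much energy, and that the forming bond should be long at an early transition state. The forecaster thought the tether would add a cost, and that this cost should raise the barrier above that of an intermolecular addition. The forecaster expected the ring constraint to shorten the forming bond slightly.

Now the geometry. The reactant has C7-C2 of length 1.33 Å at the path's start. How far apart are the reacting carbons at the transition state? The saddle point shows C7-C6 at 2.41 Å at the transition state and C7-C2 at 1.34 Å at the transition state. The forecast of 2.32 Å for C7-C6 is 0.09 Å shorter than the calculated value. In the product you find a C7-C6 distance of 1.50 Å at the end of the path and C7-C2 at 1.49 Å at the path's end.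

How high is the climb? For the energies, numbers mean gas-phase electronic energy, measured from the minimum on the reactant side. A neural network potential named OrbMol v2 supplied energies and geometries. The computation finds a 1.8 kcal/mol barrier. The blind guess of 8.0 kcal/mol for the barrier lies 6.2 kcal/mol over the calculated value. And the energy of the product? The step comes out with a -47.4 kcal/mol reaction energy from one end of the path to the other. A single initial conformer lies behind the barrier. The potential was trained to match ωB97M-V in def2-TZVPD.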